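In this case the forecaster could see the structures of the two molecules, the bonds that change, the level of theory and the medium; it could see no number of the calculation. What it lacked was any energy, any distance and any charge. The structures themselves can be read without computation. Partner A is `C[C:7](Cl)=[C:3]=O`, which bears C3 and C7, and partner B is `CC(C)[CH:6]=[O:4]`, which bears O4 and C6. In partner A, C7 carries a methyl group and a chlorine and stands doubly bonded to C3, which carries an oxygen of its own. In partner B, C6 carries a hydrogen and an isopropyl group and stands doubly bonded to O4. The new bonds are C7-C6 and C3-O4; C7-C3 and C6-O4 each drop to a single bond. The product as drawn holds a four-membered ring. In that ring C3 keeps its oxygen as a carbonyl group, O4 becomes the ring oxygen, and C7 keeps its methyl group and chlorine.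

The forecaster reasoned that a lone pair of O4 would attack C3, and that C7 would close onto C6. The forecaster thought that C3 would be the electrophilic centre of partner A. The chlorine on C7 was thought to strengthen that character at C3 by drawing electrons inductively. The forecaster expected the carbon-oxygen bond to be well formed at the transition state, and it expected the carbon-carbon bond to remain long. The forecaster judged that an uncatalysed thermal reaction of this pair would not be facile, and that the chlorine would hold the barrier down. The forecaster reasoned that the reaction would release energy, but that forming the ring would demand considerable reorganisation. The forecaster concluded that a transition state with one bond so advanced and the other so little begun would be central overall.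

Now the calculation. What follows is electronic energy at ωB97M-V/def2-TZVP on geometries from B3LYP-D3(BJ)/def2-SVP in the gas phase wherever nothing else is named, with each barrier counted from the separated molecules. The first question is how high the climb to the saddle point lies. Taken apart by partner, the 19.4 kcal/mol of electronic energy to distort partner A, the 7.5 kcal/mol of electronic energy to distort partner B and the electronic interaction energy of -10.6 kcal/mol between them add up to the barrier of 16.3 kcal/mol in electronic energy above the separated molecules at B3LYP-D3(BJ)/def2-SVP in the gas phase. The height itself comes out as a barrier in electronic energy above the separated molecules at ωB97M-V/def2-TZVP//B3LYP-D3(BJ)/def2-SVP in the gas phase that comes to 20.0 kcal/mol. The blind forecast of 27.0 kcal/mol for the barrier in electronic energy above the separated molecules at ωB97M-V/def2-TZVP//B3LYP-D3(BJ)/def2-SVP in the gas phase was 7.0 kcal/mol too high. The step as a whole carries a reaction energy in electronic energy between the separate, relaxed molecules of the two sides at ωB97M-V/def2-TZVP//B3LYP-D3(BJ)/def2-SVP in the gas phase that comes to -40.5 kcal/mol.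

The geometry of the saddle point comes next. The path runs in one stage, through a saddle point with a single imaginary frequency of 438i cm-1. The optimised structure has a C7-C6 distance of 2.28 Å at the transition state. The forecast of 2.30 Å for C7-C6 was 0.02 Å too long, which counts as a hit. The same structure has a C3-O4 distance of 1.90 Å. The forecast of 1.80 Å for C3-O4 was 0.10 Å too short, which counts as a hit. The path ends with a C7-C6 distance of 1.55 Å at the product end of the path and a C3-O4 distance of 1.36 Å. Attention turns to the motion across the saddle point. Of the stretching of the two forming bonds in the imaginary mode, C3-O4 makes up 77%.

The electronic side of the step can be read from the frontier orbitals of the partners and the charge that moves between them. By bond order is meant the Wiberg bond order in the IAO basis, by charge the IAO charge, at B3LYP-D3(BJ)/def2-SVP. Among the frontier orbitals, the gap from the HOMO of partner B to the LUMO of partner A at B3LYP-D3(BJ)/def2-SVP, 5.0 eV, is smaller than the gap from the HOMO of partner A to the LUMO of partner B at B3LYP-D3(BJ)/def2-SVP, 5.5 eV. Across the two partners, partner A has given up 0.03 e of charge at the transition state, and partner B has taken up 0.03 e of charge at the transition state.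

How far have the bonds come at this point? The two forming bonds show C7-C6 with a bond order of 0.27 at the transition state and C3-O4 with a bond order of 0.34. The two other changing bonds show C7-C3 with a bond order of 1.35 and C6-O4 with a bond order of 1.42. C7-C6 has made 28% of its change in bond order, and C3-O4 has made 32% of its change in bond order. C3-O4 and C7-C6 are about equally far along at the transition state, and on average the two forming bonds stand at 30% of their change in bond order at the transition state. By bond order, the two are more evenly advanced than the forecaster expected. The blind forecast that the transition state would be central does not hold: the transition state is early.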